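`CN=[C:4]=[N:5]c1ccccc1Cl.C[C:3](=[O:7])[OH:8]`

Start with the bonds that have to be made and broken here, N5-H8, C4-O7 and O8-H8, and find them in the reaction as drawn: `CN=[C:4]=[N:5]c1ccccc1Cl.C[C:3](=[O:7])[OH:8]>>C/N=[C:4](/[NH:5]c1ccccc1Cl)[O:7][C:3](C)=[O:8]`. As drawn, from left to right, this step is an addition of a carboxylic acid to a carbodiimide over a ring of six, giving the O-acylisourea.

What do you have on the left? One molecule is the carbodiimide, with C4 as its central carbon, doubly bonded to N5 on one side and on the other to a nitrogen that carries a methyl group. N5 carries a benzene ring, and that ring has a chlorine atom on the carbon next to the one bonded to N5. The other molecule is acetic acid: C3 bears a methyl group, a double bond to O7 and a single bond to O8, and O8 bears H8.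

Which atom takes the hydrogen? N5 does: H8 passes from O8 to N5, the O8-H8 bond breaks and the N5-H8 bond forms. Which oxygen ends up on C4? It is O7, the doubly bonded oxygen of the acid, and the C4-O7 bond forms. What happens to the double bonds? N5-C4 drops to a single bond, O7-C3 drops to a single bond, and C3-O8 rises to a double bond. In the product, C4 has three neighbours: the methyl-bearing nitrogen, N5 and O7. N5 carries C4, the former H8 and the chlorinated ring. O7 links C4 to C3, and C3 carries O8 as its carbonyl oxygen, with the methyl group as its third neighbour.

Every structure stays as optimised in the gas phase; a solvent model changes the energy alone; barriers are heights above the separated molecules; one level serves throughout, B3LYP-D3(BJ)/def2-SVP, and the energies are electronic. For this step a barrier of 5.3 kcal/mol in the gas phase stands beside one of 9.1 kcal/mol in a conductor-like polarizable continuum model of acetonitrile; that makes a shift of +3.8 kcal/mol. Across the 31 steps counted in this class, a median shift of +4.1 kcal/mol is found, and a span of +2.8 kcal/mol to +4.7 kcal/mol for eight of ten; this step is one of the counted; it lies within that span. With a further step of the class in view, add 4.1 kcal/mol to the value in the gas phase, and the result estimates that step's barrier in the conductor-like model of acetonitrile; that estimate has a margin of 1.3 kcal/mol, the span's greatest distance from the median; what the margin covers is the shift's spread among the counted steps, not a model's error. Carried out on this step, the rule gives 5.3 kcal/mol plus 4.1 kcal/mol, that is 9.4 kcal/mol, while the conductor-like model of acetonitrile gives 9.1 kcal/mol, a distance of 0.3 kcal/mol, inside the margin; without the 4.1 kcal/mol of the rule the gap is 3.8 kcal/mol.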